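`C[C:3](C)([S@@+:8](c1cc(F)cc(F)c1)[CH2-:4])[CH3:6]`

Look first at what hangs on the sulfur. S8 carries a formal plus charge and three groups: the carbon C4, a methylene with a formal minus charge; a phenyl ring with two fluorines; and a tert-butyl group, joined through its central carbon C3. C6 is one of the three methyl carbons on C3, and H6 is one of the hydrogens on C6. The reaction as drawn is `C[C:3](C)([S@@+:8](c1cc(F)cc(F)c1)[CH2-:4])[CH3:6]>>Fc1cc(F)cc([S:8][CH3:4])c1.C[C:3](C)=[CH2:6]`. On the right stand a sulfide, with C4 now a methyl group on S8, and an alkene built around C3 and C6. So two bonds break, H6-C6 and C3-S8, and one forms, H6-C4, while C6-C3 rises to a double bond.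

The step drawn here, read from left to right, is an alpha',beta elimination of a free sulfonium ylide over five centres, the ylide carbon taking the beta hydrogen, giving an alkene and a sulfide.

The forecaster reasoned that the tertiary carbon C3 would have a long, weak bond to the positively charged sulfur. It thought the ylide carbon a potent base. Bringing C4 near a methyl hydrogen should cost little, since the methyl groups should rotate freely. It expected the fluorinated ring to make the sulfide a better leaving group, though it thought the ring would slightly temper the basicity of C4. It still expected a cost from reorganising the bonds. For the whole step, one would expect a high-energy ylide to lose its charge separation on going to two neutral molecules. The forecaster reasoned that strong H6-C4 and pi bonds would replace a weak C3-S8 and what it mistook for a weak H6-C6, which is in fact an ordinary, strong C-H bond. It judged the step strongly downhill.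

Now for the energies. The setting, unless another is named: electronic energy, ωB97M-V/def2-TZVP//B3LYP-D3(BJ)/def2-SVP, the gas phase, with a barrier measured from the reactant at its lowest located minimum. On that footing the calculation finds a 19.4 kcal/mol barrier at ωB97M-V/def2-TZVP//B3LYP-D3(BJ)/def2-SVP in the gas phase, in electronic energy, above the reactant at its lowest located minimum. The blind forecast of 22.0 kcal/mol for the barrier in electronic energy above the reactant at its lowest located minimum at ωB97M-V/def2-TZVP//B3LYP-D3(BJ)/def2-SVP in the gas phase lies 2.6 kcal/mol over the calculated value.

Another starting point is the reactant end of the path itself. That count yields a 19.4 kcal/mol barrier at ωB97M-V/def2-TZVP//B3LYP-D3(BJ)/def2-SVP in the gas phase, in electronic energy, above the minimum at the reactant end of the path.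

Next, keep the structures and change the method. The barrier in electronic energy above the reactant at its lowest located minimum in the gas phase, always with the saddle point and the minima on both sides as optimised at B3LYP-D3(BJ)/def2-SVP, comes to 9.7 kcal/mol at B3LYP-D3(BJ)/def2-SVP, 11.4 kcal/mol at B3LYP-D3(BJ)/6-31G(d), 11.7 kcal/mol at PBE0-D3(BJ)/def2-SVP, 14.9 kcal/mol at PBE0-D3(BJ)/def2-TZVP and 19.4 kcal/mol at ωB97M-V/def2-TZVP. For the first comparison, with B3LYP-D3(BJ)/def2-SVP as the reference, B3LYP-D3(BJ)/6-31G(d)//B3LYP-D3(BJ)/def2-SVP gives a barrier, counted from the reactant at its lowest located minimum, that is 1.7 kcal/mol higher, in electronic energy in the gas phase. For the second, with B3LYP-D3(BJ)/def2-SVP as the reference, PBE0-D3(BJ)/def2-SVP//B3LYP-D3(BJ)/def2-SVP gives a barrier, counted from the reactant at its lowest located minimum, that is 2.0 kcal/mol higher, in electronic energy in the gas phase. For the third, with B3LYP-D3(BJ)/def2-SVP as the reference, PBE0-D3(BJ)/def2-TZVP//B3LYP-D3(BJ)/def2-SVP gives a barrier, counted from the reactant at its lowest located minimum, that is 5.2 kcal/mol higher, in electronic energy in the gas phase.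

That leaves where the step leads. The path has a -36.5 kcal/mol reaction energy at ωB97M-V/def2-TZVP//B3LYP-D3(BJ)/def2-SVP in the gas phase, in electronic energy, between the minima at the two ends of the path. It also has a -41.2 kcal/mol reaction energy at B3LYP-D3(BJ)/def2-SVP in the gas phase, in electronic energy, between the minima at the two ends of the path. The step comes to a -30.8 kcal/mol reaction energy at ωB97M-V/def2-TZVP//B3LYP-D3(BJ)/def2-SVP in the gas phase, in electronic energy, between the separate, relaxed molecules of the two sides. The blind forecast of -35.0 kcal/mol for the reaction energy in electronic energy between the separate, relaxed molecules of the two sides at ωB97M-V/def2-TZVP//B3LYP-D3(BJ)/def2-SVP in the gas phase lies 4.2 kcal/mol under the calculated value.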